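What the forecaster could see was the drawn structures and the list of bonds that change. What it could not see was any number of the calculation. The structures are these:

`CC(C)(C)O[C@:11]([O-:2])([NH2+:10][C@H]1CC[C@H](CC1)C(=O)Nc1ncc(SCc2oc(C(C)(C)C)cn2)s1)Oc1ccccc1.[nH:5]1cccc[c:6]1=[O:4]>>c1(C(C)(C)C)cnc(CSc2sc(NC([C@H]3CC[C@H](CC3)[NH:10][C@@:11](OC(C)(C)C)(Oc3ccccc3)[OH:2])=O)nc2)o1.[OH:4][c:6]1cccc[n:5]1`

On the left stand the substrate and the pyridone. In the substrate C11 carries O2 with a negative charge, N10 with a positive charge, a tert-butoxy group and a phenoxy group. In the pyridone H5 sits on N5, and O4 is double-bonded to C6. On the right stand a neutral adduct, with the former H5 on O2 and a neutral N10, and a hydroxypyridine, with the former H10 on O4 and no hydrogen on N5. As drawn, O2-H5 and H10-O4 form, while N10-H10 and N5-H5 break. What happens here is a proton relay by way of 2-pyridone that turns a zwitterionic tetrahedral adduct into the neutral form.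

The first question is how high the barrier should be. The forecaster reasoned that the alkoxide at O2 was a strong base. It reasoned that the ammonium proton on N10 was strongly acidic and that O4 was a good acceptor. The forecaster expected the loss of both charges to be strongly downhill, so it expected the barrier to come mostly from compressing heavy-atom distances and moving the protons.

The second question is how the two protons should stand at the saddle point. The forecaster reasoned that the alkoxide was the strongest driving partner. It expected H5 to move first, with N5-H5 clearly stretched. Pulling that proton should make O4 more basic, and O4 should then draw H10 from N10. The forecaster expected H10 to sit nearer to N10 than to O4, with a short, strong contact between H10 and O4.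

How high is the climb in the calculation? Both geometries and energies were computed with OrbMol v2, which is a neural network potential. The scale is gas-phase electronic energy, from the starting minimum, where nothing else is named; at the reactant end the molecules form one complex. The step has a reaction energy of -0.5 kcal/mol between the path's two minima, where the products lie together as one complex. At this level and between these minima, the reaction energy is less downhill than the forecaster expected. Beside it stands a barrier that comes to 5.4 kcal/mol. The blind guess of 3.0 kcal/mol for the barrier ended up 2.4 kcal/mol too low. The path was traced from one starting conformer.

What do the bonds look like at the saddle point? The Wiberg bond orders are those of GFN2-xTB. For the proton H5, the structure has an O2-H5 bond order of 0.50 at the transition state beside an N5-H5 bond order of 0.37. For the proton H10, it has an N10-H10 bond order of 0.70 beside an H10-O4 bond order of 0.19. On the carbon-oxygen side, the same structure has a C11-O2 bond order of 1.13 and an O4-C6 bond order of 1.33.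

Where does H10 sit? On the nitrogen side, the geometries give N10-H10 measuring 1.05 Å at the start of the path and N10-H10 at 1.10 Å at the saddle point. On the oxygen side, they give H10-O4 measuring 1.00 Å at the path's end and H10-O4 at 1.50 Å at the saddle. The guess of 1.40 Å for H10-O4 turned out 0.10 Å too short.

Where does H5 sit? The oxygen O2 shows O2-H5 measuring 1.00 Å at the end of the path and O2-H5 at 1.15 Å at the saddle point. The pyridone nitrogen N5 shows N5-H5 at 1.05 Å at the reactant end of the path and N5-H5 at 1.35 Å at the saddle. The forecast of 1.30 Å for N5-H5 proved 0.05 Å too short. The potential imitates ωB97M-V in def2-TZVPD. A shift fitted to DFT on similar steps lowered the energy of the saddle point by three tenths of a kcal/mol.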